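`O=c1o[c:3](C(F)(F)F)[cH:7][cH:8][cH:9]1.CS[C:6]#[CH:1]>>CS[C:6]1=[CH:1][C@@H:9]2C(=O)O[C@@:3]1(C(F)(F)F)[CH:7]=[CH:8]2`

`O=c1o[c:3](C(F)(F)F)[cH:7][cH:8][cH:9]1.FC(F)(F)[C:6]#[CH:1]>>O=C1O[C@@:3]2(C(F)(F)F)[CH:7]=[CH:8][C@@H:9]1[CH:1]=[C:6]2C(F)(F)F`

Taken from left to right as drawn, the one reaction is a Diels-Alder reaction of a 2-pyrone with an alkyne and so is the other.

The single change between the two reactions is the group on C6: a methylthio group in the methylthio member, a trifluoromethyl group in the trifluoromethyl member. On the left-hand side of each reaction stand two molecules. One is the same pyrone in both members, a ring of the ring oxygen, the carbonyl carbon, C3, C7, C8 and C9, with a trifluoromethyl group on C3. The other is an alkyne, C6 triply bonded to C1, with hydrogen on C1 and the varied group on C6. On the right-hand side stands one bicyclic molecule. Two bonds are new there: C9-C1 and C3-C6. No bond between two atoms is gone. C1-C6, triple on the left-hand side, is a double bond on the right-hand side. In the ring of the pyrone, drawn with alternating bonds, C7-C3 and C9-C8 drop to single bonds, and C8-C7 rises to a double bond. C3 and C9 are the bridgeheads of the product, joined by three bridges: C7 and C8; C6 and C1; and the ring oxygen with the carbonyl carbon. The varied group stands directly on an atom whose bonds change, on both sides: on the right-hand side, C6 is bonded to C3 and doubly bonded to C1.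

Either member's reaction energy is a difference between the separate, relaxed molecules of the two sides: right-hand side less left-hand side; reactants and products keep the structures optimised at B3LYP-D3(BJ)/def2-SVP, where their harmonic frequencies are computed as well; lower means further towards the negative; at 1.0 kcal/mol or less apart, two reaction energies are too close to call; what is compared throughout is the reaction energy at B3LYP-D3(BJ)/def2-SVP in the gas phase; free energy is meant at 298.15 K, with each molecule as an ideal gas at 1 atm; where two molecules become one, the free motion of two is traded for vibration in one, and the entropy so lost puts the reaction energy in free energy above the electronic one.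

For the reaction energy in electronic energy the calculation returns -38.9 kcal/mol for the methylthio member and -41.6 kcal/mol for the trifluoromethyl member: the trifluoromethyl member is lower in reaction energy by 2.7 kcal/mol.

In free energy, -20.4 kcal/mol is computed as the reaction energy of the methylthio member, -23.8 kcal/mol as that of the trifluoromethyl member; the difference comes to 3.4 kcal/mol, and the lower value belongs to the trifluoromethyl member.

On paper, the trifluoromethyl member's reaction forwards and the methylthio member's backwards add up to an exchange, whose energy is the trifluoromethyl member's reaction energy less the methylthio member's.

From electronic energy to free energy, +18.5 kcal/mol is the shift of the methylthio member's reaction energy and +17.8 kcal/mol that of the trifluoromethyl member's; the difference between the two changes by 0.7 kcal/mol, from -2.7 kcal/mol to -3.4 kcal/mol.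

For 533 pairs from 315 reactions of the class, a reaction energy shifts by 17.9 kcal/mol in the median, a difference by 0.6 kcal/mol (sizes only); eight in ten differences change by 1.9 kcal/mol at most; 414 pairs can be ranked in electronic energy, and in free energy the ranking is unchanged in 359, reversed in 2 and lost, as too close, in 53; that count includes this pair.

If the pair is a new one of this class, no correction is applied: the difference in electronic energy is taken over in free energy, and eight times out of ten that misses by 1.9 kcal/mol or less; in 359 of the 414 ranked pairs the lower member stays the same; one reaction energy alone shifts by 17.9 kcal/mol in the median, at least double the 0.6 kcal/mol of a difference; the counts compare one setting with the other and give no verdict on the harmonic treatment.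

Held against that rule, this pair's difference changes by 0.7 kcal/mol, within the rule's 1.9 kcal/mol; and the trifluoromethyl member keeps the lower reaction energy from electronic energy to free energy.

How often such an estimate holds was counted on some computed cases of the class; for further cases it may hold less often.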